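Which bonds change in the step `C[Si](C)(C)[C:1](=[O:6])[CH:9]=[C:4]=[O:8].FC(F)(F)[CH:2]=[O:5]>>C[Si](C)(C)[C:1]1=[CH:9][C:4](=[O:8])[O:5][C@H:2](C(F)(F)F)[O:6]1`, and how high is its barrier?

Two bonds have to be made, O6-C2 and C4-O5, and no bond breaks as drawn. Each new bond joins an oxygen to a carbon, and each runs between the two partners. In O6-C2 the oxygen comes from `C[Si](C)(C)[C:1](=[O:6])[CH:9]=[C:4]=[O:8]` and the carbon from `[O:5]=[CH:2]C(F)(F)F`; in C4-O5 the carbon comes from `C[Si](C)(C)C(=O)C=C=O` and the oxygen from `O=CC(F)(F)F`.

The other changes lie in the drawn double bonds. O6-C1 drops to a single bond. C9-C4 drops to a single bond. C2-O5 drops to a single bond. C1-C9 rises to a double bond. C4-O8 is drawn as a double bond on both sides of the arrow.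

The structures show where these bonds sit. In `C[Si](C)(C)[C:1](=[O:6])[CH:9]=[C:4]=[O:8]` C1 carries the trimethylsilyl group and is doubly bonded to O6. A single bond links C1 to C9, which bears one hydrogen. C9 is doubly bonded to C4, and C4 is doubly bonded to O8, so C4 stands between two double bonds. In `[O:5]=[CH:2]C(F)(F)F` C2 carries one hydrogen and the trifluoromethyl group and is doubly bonded to O5.

O6, C1, C9 and C4 make a chain of four atoms, and the pair C2 and O5 closes its two ends. The product `C[Si](C)(C)[C:1]1=[CH:9][C:4](=[O:8])[O:5][C@H:2](C(F)(F)F)[O:6]1` has a six-membered ring, which runs C1, C9, C4, O5, C2, O6 and back to C1. In this ring C4 carries O8 and is singly bonded to O5, which makes an ester unit. C1 keeps the trimethylsilyl group. C2 is bonded to O5, O6, one hydrogen and the trifluoromethyl group, so it is a stereocentre, drawn with one configuration.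

No structure was relaxed in a solvent: each number there rests on single points at the gas-phase geometries and is set against the gas phase; energies are electronic, at B3LYP-D3(BJ)/def2-SVP, the barrier counted from the complex of the two partners; 0.5 kcal/mol or less counts as about the same. The calculation finds a barrier of 1.9 kcal/mol in the gas phase. In the conductor-like model acetonitrile raises the barrier by 0.7 kcal/mol and toluene raises it by 0.4 kcal/mol: the second counts as about the same as in the gas phase. In SMD acetonitrile raises the barrier by 0.4 kcal/mol and toluene raises it by 0.1 kcal/mol: both count as about the same as in the gas phase. For each solvent the two continuum models, the conductor-like one and SMD, give barriers within 0.5 kcal/mol of each other. Charges are IAO charges. The labelled atoms are C1 with its oxygen O6, C9, C4 with its oxygen O8, and C2 with its oxygen O5; at them O6-C2 and C4-O5 form, C1-C9 rises to a double bond, O6-C1, C9-C4 and C2-O5 drop to single bonds, and C4-O8 is drawn double on both sides. The labelled atoms bear about as much charge, whatever its sign, at the transition state as at the reactant end of the path. Take 100 steps computed alike whose labelled atoms bear about as much charge, signs aside, at the transition state: acetonitrile in the conductor-like model lowers the barrier in 47 of them, leaves it about the same in 35 and raises it in 18; this step is among the 18 with the higher barrier; in SMD acetonitrile leaves this step's barrier about the same.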